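Let us begin with what the forecaster could see, and what not. It had the two drawn structures, the list of bonds that change, and the method; it had no number from the calculation. You can put yourself in the same seat. The reactant is `CCC(=O)/[CH:5]=[CH:6]/[O:3][CH2:7][CH:1]=[CH2:9]` and the product is `CCC(=O)[C@H:5]([CH2:9][CH:1]=[CH2:7])[CH:6]=[O:3]`. Read the labels with me. O3 links C6 on one side and C7 on the other. C5 bears the propanoyl group. C9 is the free end of the allyl group. In the step, C5-C9 forms and O3-C7 breaks. The atoms O3, C6, C5, C9, C1 and C7 are the ones involved.

What did the forecaster make of this? The forecaster pictured a chair-shaped ring of six reacting atoms. The forecaster reasoned that negative character would gather on the vinyl side as the carbon-oxygen bond loosens. It reasoned that the acyl group on C5 could spread that character into its carbonyl, so the barrier should come out below that of the unsubstituted ether. The forecaster thought that the allyl side would add nothing further. On geometry, the forecaster expected a long forming bond and a breaking bond stretched beyond a single bond. The forecaster argued that the acyl group should tip the balance slightly toward bond breaking, and it chose its two distances on that reasoning. The forecaster judged that both bonds would have changed by similar amounts, so the transition state should be central.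

Now to the optimised structure. The saddle point is a chair with a ring of six reacting atoms, and it has a single imaginary frequency of 404i cm-1. How long is the new bond there? The geometry shows a C5-C9 distance of 2.37 Å at the transition state, against a C5-C9 distance of 1.54 Å at the product end of the path. The blind forecast of 2.30 Å for C5-C9 at the transition state was 0.07 Å too short, which counts as a hit. And the bond that is being given up? It starts with an O3-C7 distance of 1.43 Å at the reactant end of the path and reaches an O3-C7 distance of 1.95 Å at the transition state. On this second distance, the forecast of 1.95 Å for O3-C7 was exactly right, which counts as a hit.

How far have the two bonds come? A word on definitions: charges are IAO charges and bond orders are Wiberg bond orders in the IAO basis, at B3LYP-D3(BJ)/def2-SVP. In these terms, C5-C9 stands at 29% of its change in bond order at the transition state, while O3-C7 stands at 56% of its change in bond order. That is a wider gap than the forecaster expected when it judged that both bonds would have changed by similar amounts. Averaged, the two forming and breaking bonds have made 42% of their change in bond order on average. As for where the saddle point lies on the path, the blind forecast that the transition state would be central holds: the transition state is central.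

That leaves the height of the climb. The convention is this: barriers are counted from the reactant at its lowest located minimum; unless something else is named they are given in electronic energy, in the gas phase, at ωB97M-V/def2-TZVP//B3LYP-D3(BJ)/def2-SVP. The calculation finds a barrier of 35.0 kcal/mol in electronic energy above the reactant at its lowest located minimum at ωB97M-V/def2-TZVP//B3LYP-D3(BJ)/def2-SVP in the gas phase. Concerning that energy, the blind forecast of 26.0 kcal/mol for the barrier in electronic energy above the reactant at its lowest located minimum at ωB97M-V/def2-TZVP//B3LYP-D3(BJ)/def2-SVP in the gas phase was 9.0 kcal/mol too low.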